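`CO[c:3]1[cH:2][cH:9]c(=O)o[cH:4]1.CO[C:1]#[CH:7]>>CO[C:3]1=[CH:2][C@H:9]2C(=O)O[C@@H:4]1[C:1](OC)=[CH:7]2`

`CO[c:3]1[cH:2][cH:9]c(=O)o[cH:4]1.C[C:1]#[CH:7]>>CO[C:3]1=[CH:2][C@@H:9]2C(=O)O[C@H:4]1[C:1](C)=[CH:7]2`

One class holds both reactions shown: taken from left to right as drawn, either one is a Diels-Alder reaction of a 2-pyrone with an alkyne.

Single change between the two structures: the group on C1 of the alkyne, methoxy in the methoxy member, methyl in the methyl member. Left-hand side of each member: two molecules, a pyrone carrying a methoxy group on C3, and a terminal alkyne, with the hydrogen on C7 and the varied group on C1. Right-hand side: one molecule, a bridged bicyclic lactone. New on the right, for both members: two bonds, C9-C7 and C4-C1. Each links a pyrone ring carbon to an alkyne carbon, so the former alkyne carbons span C4 and C9 as a two-carbon bridge. Nothing is gone as drawn: no pair of bonded atoms on the left-hand side comes apart. Bond types do change. C7-C1 goes from triple to double. In the pyrone ring, C9-C2 drops to a single bond, C3-C4 drops to a single bond, and C2-C3 rises to a double bond. The varied group sits directly on C1 on both sides, so on an atom whose bonds change. On the left-hand side C1 is an alkyne carbon; on the right-hand side it is an alkene carbon, bonded to C4 and double-bonded to C7.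

A reaction energy is, for both members, the difference between the separate, relaxed molecules of the two sides, left-hand side subtracted from right-hand side; the level B3LYP-D3(BJ)/def2-SVP and electronic energy are common to the four reaction energies; the four numbers rest on the structures optimised in the gas phase; a difference of 1.0 kcal/mol or less is too close to call; above that, the lower reaction energy is the more negative or less positive one. For the reaction energy in the gas phase the calculation returns -52.0 kcal/mol for the methoxy member and -41.5 kcal/mol for the methyl member: the methoxy member is lower in reaction energy by 10.5 kcal/mol. In a conductor-like polarizable continuum model of acetonitrile the methoxy member shows a reaction energy of -49.4 kcal/mol, the methyl member one of -39.0 kcal/mol, so that the methoxy member lies 10.4 kcal/mol lower. The methyl member's reaction energy less the methoxy member's equals the energy of an exchange on paper, in which the methyl member's reaction runs forwards and the methoxy member's backwards. The shifts from the gas phase to the conductor-like model of acetonitrile are +2.6 kcal/mol (the methoxy member) and +2.5 kcal/mol (the methyl member); the difference between the two changes by 0.1 kcal/mol, from +10.5 kcal/mol to +10.4 kcal/mol. Within the class (533 counted pairs from 315 reactions), one reaction energy shifts by 2.0 kcal/mol and a pair's difference by 0.5 kcal/mol (median sizes); in eight pairs out of ten the difference changes by 0.9 kcal/mol at most; 414 pairs can be ranked in the gas phase, and in the conductor-like model of acetonitrile the ranking is unchanged in 383, reversed in none and lost, as too close, in 31; this pair is part of that count. Given a further pair from this class, the difference in the conductor-like model of acetonitrile can be put equal to the one in the gas phase, a rule that is off by 0.9 kcal/mol or less eight times out of ten; the lower member stays the lower in 383 of 414 pairs that can be ranked; for a single reaction energy the median shift is 2.0 kcal/mol, two times the difference's 0.5 kcal/mol or more; the 0.9 kcal/mol reflects how the differences scatter, not how accurate the continuum model is. This pair: a change of 0.1 kcal/mol in the difference, within the 0.9 kcal/mol that covers eight pairs in ten; in the gas phase as in the conductor-like model of acetonitrile, the lower reaction energy belongs to the methoxy member.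

How often such an estimate holds was counted on some computed cases of the class; for further cases it may hold less often.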